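Look at the bicyclic reactant, `CS[C@@]1(C)C[C@H:7]2[CH:5]=[N:2][C@:4]1(C)[N:6]=[N:3]2`, and ask which bonds have to go. Two bonds break, C4-N6 and N3-C7, and the two-nitrogen bridge between C4 and C7 leaves as `[N:3]#[N:6]`. What happens to the atoms left behind and to the bridge itself? N6-N3 rises to a triple bond. In the remaining ring, C4-N2 rises to a double bond, C7-C5 rises to a double bond, and C5-N2 drops to a single bond. C4 keeps its methyl group, and you are left with the six-membered ring of `CS[C@@]1(C)CC=CN=C1C`.

So what is open? How high is the barrier of this step, and how far does that number differ from level to level? What does the reaction energy come to at each level? The saddle point and the minima on both sides were optimised at B3LYP-D3(BJ)/def2-SVP, in the gas phase, and every other level you meet here is a single point on those geometries. The level is B3LYP-D3(BJ)/def2-SVP in the gas phase and the energies are given in electronic energy, unless something else is named; a barrier is counted from the reactant at its lowest located minimum.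

Take the geometry's own level as your reference: this step has a barrier of 5.7 kcal/mol in electronic energy above the reactant at its lowest located minimum at B3LYP-D3(BJ)/def2-SVP in the gas phase. Now walk through the other levels, beginning with the two that carry no dispersion term. For the loss of nitrogen from this bicyclic ring you get a barrier of 5.3 kcal/mol in electronic energy above the reactant at its lowest located minimum at B3LYP/6-31G(d)//B3LYP-D3(BJ)/def2-SVP in the gas phase. Change the basis set, and the same saddle point has a barrier of 5.5 kcal/mol in electronic energy above the reactant at its lowest located minimum at B3LYP/def2-SVP//B3LYP-D3(BJ)/def2-SVP in the gas phase. With the dispersion term back and a third basis set, the step has a barrier of 4.5 kcal/mol in electronic energy above the reactant at its lowest located minimum at B3LYP-D3(BJ)/def2-TZVP//B3LYP-D3(BJ)/def2-SVP in the gas phase. A different functional on that same basis set gives a barrier of 8.1 kcal/mol in electronic energy above the reactant at its lowest located minimum at PBE0-D3(BJ)/def2-TZVP//B3LYP-D3(BJ)/def2-SVP in the gas phase. The last level returns to the basis set of the reference, and there the step has a barrier of 10.1 kcal/mol in electronic energy above the reactant at its lowest located minimum at ωB97X-D/def2-SVP//B3LYP-D3(BJ)/def2-SVP in the gas phase.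

Now the two ends of the step, the bicyclic reactant on one side and the ring with free nitrogen on the other. At the reference the step carries a -34.6 kcal/mol reaction energy in electronic energy between the separate, relaxed molecules of the two sides at B3LYP-D3(BJ)/def2-SVP in the gas phase. Back at the start of the walk, you meet a -38.8 kcal/mol reaction energy in electronic energy between the separate, relaxed molecules of the two sides at B3LYP/6-31G(d)//B3LYP-D3(BJ)/def2-SVP in the gas phase and a -40.5 kcal/mol reaction energy in electronic energy between the separate, relaxed molecules of the two sides at B3LYP/def2-SVP//B3LYP-D3(BJ)/def2-SVP in the gas phase. Then comes a -40.9 kcal/mol reaction energy in electronic energy between the separate, relaxed molecules of the two sides at B3LYP-D3(BJ)/def2-TZVP//B3LYP-D3(BJ)/def2-SVP in the gas phase. The last two levels give a -31.1 kcal/mol reaction energy in electronic energy between the separate, relaxed molecules of the two sides at PBE0-D3(BJ)/def2-TZVP//B3LYP-D3(BJ)/def2-SVP in the gas phase and a -32.9 kcal/mol reaction energy in electronic energy between the separate, relaxed molecules of the two sides at ωB97X-D/def2-SVP//B3LYP-D3(BJ)/def2-SVP in the gas phase.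

How far does each level stand from the geometry's own for the barrier? Begin at the head of the walk: set against B3LYP-D3(BJ)/def2-SVP, B3LYP/6-31G(d)//B3LYP-D3(BJ)/def2-SVP moves the barrier, counted from the reactant at its lowest located minimum, by 0.4 kcal/mol, which counts as about the same, both in electronic energy in the gas phase. What about the dispersion term itself? Here at B3LYP-D3(BJ)/def2-SVP, in electronic energy, the D3(BJ) dispersion term moves the barrier, counted from the reactant at its lowest located minimum, by 0.2 kcal/mol, which counts as about the same. Turn to the third basis set: set against B3LYP-D3(BJ)/def2-SVP, B3LYP-D3(BJ)/def2-TZVP//B3LYP-D3(BJ)/def2-SVP lowers the barrier, counted from the reactant at its lowest located minimum, by 1.2 kcal/mol, both in electronic energy in the gas phase. At the next stop of the walk, set against B3LYP-D3(BJ)/def2-SVP, PBE0-D3(BJ)/def2-TZVP//B3LYP-D3(BJ)/def2-SVP raises the barrier, counted from the reactant at its lowest located minimum, by 2.4 kcal/mol, both in electronic energy in the gas phase. And the walk closes here: set against B3LYP-D3(BJ)/def2-SVP, ωB97X-D/def2-SVP//B3LYP-D3(BJ)/def2-SVP raises the barrier, counted from the reactant at its lowest located minimum, by 4.4 kcal/mol, both in electronic energy in the gas phase.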